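`O=[C:5]=[CH:8]F.C[CH:4]=[O:9]`

Four bonds are at stake, C8-C4, C5-O9, C8-C5 and C4-O9, in the reaction `O=[C:5]=[CH:8]F.C[CH:4]=[O:9]>>C[C@@H:4]1[C@@H:8](F)[C:5](=O)[O:9]1`. As drawn, from left to right, this step is a [2+2] cycloaddition of a ketene with a carbonyl compound to a beta-lactone.

The ketene is fluoroketene, `O=[C:5]=[CH:8]F`. Its C5 is the central carbon of the cumulated unit: it carries two double bonds, one to the unlabelled terminal oxygen and one to C8, and it bears no other group. C8 bears the fluorine and one hydrogen, which gives it three neighbours. The carbonyl compound is acetaldehyde, `C[CH:4]=[O:9]`. Its C4 bears the methyl group and one hydrogen and is joined to O9 by a double bond, and O9 bears nothing else.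

Four atoms take part in the bond changes, two from each molecule: C5 and C8 from the ketene, C4 and O9 from the aldehyde. Two bonds form between the molecules. C8-C4 forms between the fluorine-bearing carbon and the methyl-bearing carbon, and C5-O9 forms between the central ketene carbon and the aldehyde oxygen. C8-C5 drops to a single bond. C4-O9 drops to a single bond. The double bond from C5 to the terminal oxygen stands on neither list of change, and neither molecule loses an atom.

The product, `C[C@@H:4]1[C@@H:8](F)[C:5](=O)[O:9]1`, holds a new four-membered ring of C4, C8, C5 and O9, in which the ring oxygen comes from the aldehyde and the carbonyl group at C5 comes from the ketene. C8 now bears the fluorine and C4 the methyl group, each beside its hydrogen and two ring neighbours. Both carbons are drawn as stereocentres with a defined configuration.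

Both barriers count from the separated molecules, at B3LYP-D3(BJ)/def2-SVP, with geometries and harmonic frequencies of that level, as ideal gases at 298.15 K and 1 atm each; in this class two molecules meet at the saddle point. The Gibbs free energy of activation is the electronic barrier plus the changes in zero-point energy and thermal enthalpy, plus the entropy term, which is minus the temperature times the change in entropy. A correction of +13.6 kcal/mol leads from 7.6 kcal/mol in electronic energy to 21.2 kcal/mol in free energy. The entropy term alone comes to +12.5 kcal/mol: at the saddle point two molecules move as one unit, and free motion has turned into vibration. Four in five of 380 counted reactions of the class show a correction from +13.6 kcal/mol to +15.1 kcal/mol, median +14.2 kcal/mol; here it lies at the lower end of that range. For a further reaction of the class: its electronic barrier plus 14.2 kcal/mol, margin 0.9 kcal/mol: enough in at least four of five counted reactions. For this reaction the sum is 21.8 kcal/mol, the computed barrier 21.2 kcal/mol: a gap of 0.6 kcal/mol, inside the margin.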